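`C=C/[CH:8]=[N+:1](/C)[O-:6].C/[CH:4]=[CH:2]/C>>C=C[C@@H:8]1[N:1](C)[O:6][C@H:2](C)[C@H:4]1C`

`C=C/[CH:8]=[N+:1](/C)[O-:6].CO/[CH:2]=[CH:4]/C>>C=C[C@H:8]1[N:1](C)[O:6][C@@H:2](OC)[C@@H:4]1C`

Read from left to right, both reactions drawn here are of one class: each is a 1,3-dipolar cycloaddition of a nitrone to an alkene.

The methyl member and the methoxy member share one nitrone. Its nitrogen N1 bears a methyl group and a formal positive charge, its oxygen O6 bears a formal negative charge, and its carbon C8, doubly bonded to N1, bears a vinyl group and one hydrogen. The atoms C8, N1 and O6 make up the three-atom unit that reacts. The partner is an open-chain alkene with the double bond C4-C2, and in both members C4 carries a methyl group and one hydrogen. In both reactions two bonds form: C8-C4 joins the carbon of the nitrone to the alkene, and O6-C2 joins its oxygen to the alkene. C8-N1 drops to a single bond, and C4-C2 drops to a single bond. The one group that differs stands on C2: the methyl member has a methyl group there, the methoxy member a methoxy group, bound through its oxygen. C2 is itself an atom that gains a bond, and the changed group is attached directly to it. Each product is a neutral ring of five atoms, running O6, N1, C8, C4, C2, with a methyl group on N1, the vinyl group on C8, a methyl group on C4, and on C2 the group that names the member.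

At 1.0 kcal/mol or less a gap counts as too close to call; the geometries come from B3LYP-D3(BJ)/def2-SVP for both levels; both members' barriers are counted from the separated molecules; the barriers are given in electronic energy, in the gas phase.

At B3LYP-D3(BJ)/def2-SVP, the methyl member has a barrier of 13.2 kcal/mol and the methoxy member one of 11.8 kcal/mol, a gap of 1.4 kcal/mol with the methoxy member as the lower.

The methyl member's barrier stands at 18.5 kcal/mol and the methoxy member's at 17.0 kcal/mol at B3LYP-D3(BJ)/def2-TZVP; the methoxy member's is the lower by 1.5 kcal/mol.

Going from B3LYP-D3(BJ)/def2-SVP to B3LYP-D3(BJ)/def2-TZVP, the barrier of the methyl member moves by +5.3 kcal/mol, that of the methoxy member by +5.2 kcal/mol; with its sign, as the methoxy member's barrier less the methyl member's, the gap reads -1.4 kcal/mol and then -1.5 kcal/mol: a move of 0.1 kcal/mol.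

Among 348 counted pairs that 443 reactions of the class form, the sizes of the moves have these medians: 5.6 kcal/mol for a barrier, 0.5 kcal/mol for a gap; for eight of ten gaps the move is 1.0 kcal/mol or less; where the gap is called at B3LYP-D3(BJ)/def2-SVP, in 252 pairs, the order holds at B3LYP-D3(BJ)/def2-TZVP in 223, turns in 2 and is too close to call in 27; this pair is one of those counted.

Where a further pair of the class comes in, the gap at B3LYP-D3(BJ)/def2-SVP carries over to B3LYP-D3(BJ)/def2-TZVP as it is, within 1.0 kcal/mol in eight cases of ten; against a gap's 0.5 kcal/mol, a barrier's own median move is 5.6 kcal/mol: twice as much or more; none of these numbers says how accurate either level is.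

Worked on this pair: a move of 0.1 kcal/mol, within the allowance of 1.0 kcal/mol; and the order stands: the lower barrier is the methoxy member's at B3LYP-D3(BJ)/def2-SVP and at B3LYP-D3(BJ)/def2-TZVP.

How often such an estimate holds was counted on some computed cases of the class; for further cases it may hold less often.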